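The ring in which the bonds change has six atoms at the saddle point, in a chair, and the step it belongs to is drawn as `C/[CH:7]=[CH:2]\[CH2:9][O:4]/[CH:5]=[CH:6]/c1ccc(Cl)cc1>>C[C@H:7]([CH:2]=[CH2:9])[C@@H:6](c1ccc(Cl)cc1)[CH:5]=[O:4]`.

Which atoms make up that ring? In the reactant a chain runs from C6 through C5, O4, C9 and C2 to C7. C6 carries the chlorophenyl group and is joined to C5 by a double bond. C7 carries the methyl group and is joined to C2 by a double bond. The two ends of this chain, C6 and C7, are the atoms that meet.

What happens to the bonds? C6-C7 forms and O4-C9 breaks. C5-O4 rises to a double bond. C9-C2 rises to a double bond. C6-C5 drops to a single bond. C2-C7 drops to a single bond. The product carries a carbon-oxygen double bond at C5 and a carbon-carbon double bond at its vinyl end. The step drawn here, read from left to right, is a Claisen-type [3,3]-sigmatropic rearrangement of an allyl vinyl or allyl aryl ether, sulfide or amine.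

Where do the structures come from? The saddle point and the minima on both sides were optimised at B3LYP-D3(BJ)/def2-SVP. The two other levels, PBE0-D3(BJ)/def2-SVP and ωB97X-D/6-311+G(d,p), are single points on those structures. What does each change of level do to the barrier, and how high is the barrier at each level? Here the level is B3LYP-D3(BJ)/def2-SVP in the gas phase, energies are told in electronic energy and a barrier is measured from the reactant at its lowest located minimum, save where something else is named.

The basis set stays the same in the next level to try, and the functional changes. In electronic energy in the gas phase, the change from B3LYP-D3(BJ)/def2-SVP to PBE0-D3(BJ)/def2-SVP//B3LYP-D3(BJ)/def2-SVP raises the barrier, counted from the reactant at its lowest located minimum, by 3.7 kcal/mol. The remaining level differs in both functional and basis set. In electronic energy in the gas phase, the change from B3LYP-D3(BJ)/def2-SVP to ωB97X-D/6-311+G(d,p)//B3LYP-D3(BJ)/def2-SVP raises the barrier, counted from the reactant at its lowest located minimum, by 4.7 kcal/mol.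

With the shifts told, what are the barriers themselves? With the saddle point and the minima on both sides kept as optimised at B3LYP-D3(BJ)/def2-SVP, the barrier in electronic energy above the reactant at its lowest located minimum in the gas phase comes to 24.8 kcal/mol at B3LYP-D3(BJ)/def2-SVP, 28.5 kcal/mol at PBE0-D3(BJ)/def2-SVP and 29.5 kcal/mol at ωB97X-D/6-311+G(d,p).

How does the product stand against the reactant? The step comes with a -11.9 kcal/mol reaction energy in electronic energy between the reactant and the product, each at its lowest located minimum at B3LYP-D3(BJ)/def2-SVP in the gas phase. Next stands a -12.7 kcal/mol reaction energy in electronic energy between the reactant and the product, each at its lowest located minimum at PBE0-D3(BJ)/def2-SVP//B3LYP-D3(BJ)/def2-SVP in the gas phase. Then comes a -16.3 kcal/mol reaction energy in electronic energy between the reactant and the product, each at its lowest located minimum at ωB97X-D/6-311+G(d,p)//B3LYP-D3(BJ)/def2-SVP in the gas phase.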